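`c1cc[c:9]([O:4]/[CH:2]=[N:6]/C2CC2)cc1>>c1cc[c:9]([N:6](C2CC2)[CH:2]=[O:4])cc1`

`Fc1ccccc1/[N:6]=[CH:2]/[O:4][c:9]1ccccc1>>Fc1ccccc1[N:6]([CH:2]=[O:4])[c:9]1ccccc1`

The pair shown is made of two reactions of a single class: each time, from left to right as drawn, a Chapman rearrangement.

The core is the same in both drawings. A phenyl ring is tied through its carbon C9 to oxygen O4, O4 is tied to C2, a carbon with one hydrogen, and C2 carries a double bond to nitrogen N6. Each left-hand side is one neutral molecule. Each right-hand side is one neutral molecule made of the same atoms, a formamide with the phenyl ring on its nitrogen. Going across the arrow, in the cyclopropyl member and the 2-fluorophenyl member alike, C9-N6 forms and C9-O4 breaks. O4-C2 rises to a double bond and C2-N6 drops to a single bond.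

The one group that differs between the members stands directly on N6, an atom whose bonds change, and it stands there on both sides. The cyclopropyl member has a three-membered carbon ring at that spot, joined through one of its ring carbons. The 2-fluorophenyl member has a benzene ring there, with a fluorine on the ring carbon next to the point of attachment. On the left-hand side the group is two bonds away from C2, across N6. On the right-hand side it is two bonds away from C2 and two bonds away from C9, with N6 between it and each of them.

Lower means more negative or less positive, and a lower member is named only where the two differ by more than 1.0 kcal/mol; neither the level nor the medium changes: each number is a reaction energy at B3LYP-D3(BJ)/def2-SVP in the gas phase; the structures of reactants and products were optimised once, at B3LYP-D3(BJ)/def2-SVP, and their harmonic frequencies come from that level too; a reaction energy is, for both members, the difference between the reactant and the product, each at its lowest located minimum, left-hand side subtracted from right-hand side; the conditions behind a free energy are an ideal gas at 1 atm for each molecule, and 298.15 K.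

In electronic energy, -18.7 kcal/mol is computed as the reaction energy of the cyclopropyl member, -17.3 kcal/mol as that of the 2-fluorophenyl member; the two differ by 1.4 kcal/mol, with the cyclopropyl member the lower.

In free energy the reaction energy of the cyclopropyl member is -17.7 kcal/mol and that of the 2-fluorophenyl member -15.5 kcal/mol: the cyclopropyl member is lower in reaction energy by 2.2 kcal/mol.

The 2-fluorophenyl member's reaction energy less the cyclopropyl member's equals the energy of an exchange on paper, in which the 2-fluorophenyl member's reaction runs forwards and the cyclopropyl member's backwards.

From electronic energy to free energy, +1.0 kcal/mol is the shift of the cyclopropyl member's reaction energy and +1.8 kcal/mol that of the 2-fluorophenyl member's: the difference goes from +1.4 kcal/mol to +2.2 kcal/mol, a change of 0.8 kcal/mol.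

From 132 reactions of this class 178 pairs were formed and counted: the median shift of a reaction energy is 1.0 kcal/mol in size, the median change of a difference 0.5 kcal/mol; eight in ten differences change by 0.9 kcal/mol or less; a lower member can be named in electronic energy in 67 pairs: in free energy the same member is lower in 55, the other in none, and the call is too close in 12; this pair was itself counted for the class.

In the case of one more pair from this class, the difference in electronic energy serves as the estimate in free energy, to within 0.9 kcal/mol eight times out of ten; of the 67 ranked pairs the ranking survives in 55; for a single reaction energy the median shift is 1.0 kcal/mol: at least twice a difference's 0.5 kcal/mol; agreement between the two settings is counted; the accuracy of the harmonic treatment is a separate matter.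

In this pair the difference changes by 0.8 kcal/mol, within the rule's 0.9 kcal/mol; and the cyclopropyl member keeps the lower reaction energy from electronic energy to free energy.

How often such an estimate holds was counted on some computed cases of the class; for further cases it may hold less often.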